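`C[C:6](=[O:7])/[CH:1]=[CH:3]\[O:4][SiH2:5]c1c(F)c(F)c(F)c(F)c1F`

O7-Si5 has to form and O4-Si5 has to break in this reaction: `C[C:6](=[O:7])/[CH:1]=[CH:3]\[O:4][SiH2:5]c1c(F)c(F)c(F)c(F)c1F>>C/[C:6]([O:7][SiH2:5]c1c(F)c(F)c(F)c(F)c1F)=[CH:1]/[CH:3]=[O:4]`. The step drawn here, read from left to right, is a 1,5-shift of a silyl group between the two oxygens of a silyl enol ether of a 1,3-dicarbonyl compound.

What is the reactant? Start at the methyl group: it sits on C6, and C6 carries O7 as a carbonyl oxygen, so you are looking at a methyl ketone. C6 is also joined to C1. C1 bears one hydrogen and a double bond to C3, and C3 bears one hydrogen and O4. As drawn, C6 and O4 stand on the same side of the C1-C3 double bond.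

What hangs on O4? It carries Si5, which bears two hydrogens and a pentafluorophenyl group, with a fluorine on each of the five ring carbons that are not bonded to Si5. Now read along the chain O4, C3, C1, C6, O7. Si5 is bonded to one end of that chain, and O7 is the other end.

Which bonds change besides the two you began with? Four, all inside that chain. C6-C1 rises to a double bond, and C3-O4 rises to a double bond. O7-C6 drops to a single bond, and C1-C3 drops to a single bond. And the methyl group, the two hydrogens on Si5 and the pentafluorophenyl group? Each stays on the atom that bears it in the reactant.

What is new in the product? You now have an aldehyde at C3, and at C6 the silylated oxygen O7, which stands on the same side of the C6-C1 double bond as C3.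

Gas phase, electronic energies, barriers from the reactant at its lowest located minimum; the geometries come from B3LYP-D3(BJ)/def2-SVP. At M06-2X/def2-TZVP this step's barrier is 4.4 kcal/mol, at ωB97M-V/def2-TZVP 3.9 kcal/mol: a move by -0.5 kcal/mol. That move has a median of -1.4 kcal/mol in its class (49 steps computed alike) and runs from -1.9 kcal/mol to -0.8 kcal/mol in eight of ten: this step lies over the upper end of that span. Add the class's median to a barrier at M06-2X/def2-TZVP: in eight of ten or more of these steps the sum lay within 0.6 kcal/mol of the barrier at ωB97M-V/def2-TZVP; on a next step of the class allow for as much. On this step itself 4.4 kcal/mol with the median added gives 3.0 kcal/mol, 0.9 kcal/mol from the 3.9 kcal/mol at ωB97M-V/def2-TZVP: outside that allowance.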